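Let us begin with what the forecaster could see, and what it could not. What did it have in front of it? It saw the drawn structures, the bonds that change, the level and the medium. No number of the calculation reached it. You can start from the same place, with the reaction as drawn: `C[CH2:5][C:2](C)(O)[O:9][CH:8](C)C>>C[C:8](C)=[O+:9][C-:2](C)O.C[CH3:5]`.

Read the left side atom by atom. C2 carries a methyl group, a hydroxyl group, the ethyl group through C5, and O9. O9 links C2 to C8, and C8 carries two methyl groups and H8. Now read the right side. C5 and H8 have left together as ethane, so the C5-H8 bond forms while C2-C5 and C8-H8 break. The other product has a formal positive charge on O9 and a formal negative charge on C2.

What did the forecaster make of that? It reasoned that C2 would end as a carbanion beside a positive oxygen, and wrongly assumed there was no delocalisation to ease it, though in this carbonyl ylide the negative charge is shared between C2 and C8. It argued that this pair of charges would lie high above the neutral reactant. Only weak help was expected from the groups on C2 and C8. The forecaster concluded that products this unstable should pull the transition state close to them. It expected the barrier to come near the reaction energy. The ethyl fragment was expected to be almost detached from C2. The forecaster also expected a fairly short C5-H8 distance, with H8 already passing to C5. It concluded that the transition state would be late.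

Now to the calculation. Unless something else is named, an energy here is an electronic energy at M06-2X/def2-TZVP on geometries from B3LYP-D3(BJ)/def2-SVP in the gas phase, and a barrier is counted from the minimum at the reactant end of the path. What do those right-hand products cost? The calculation gives a reaction energy of 73.4 kcal/mol in electronic energy between the minima at the two ends of the path at M06-2X/def2-TZVP//B3LYP-D3(BJ)/def2-SVP in the gas phase. And how high is the climb? It comes out as a barrier of 93.3 kcal/mol in electronic energy above the minimum at the reactant end of the path at M06-2X/def2-TZVP//B3LYP-D3(BJ)/def2-SVP in the gas phase. The blind forecast of 76.0 kcal/mol for the barrier in electronic energy above the minimum at the reactant end of the path at M06-2X/def2-TZVP//B3LYP-D3(BJ)/def2-SVP in the gas phase was 17.3 kcal/mol too low.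

Take the breaking C2-C5 bond next. The optimised structures have a C2-C5 distance of 1.55 Å at the reactant end of the path and a C2-C5 distance of 2.51 Å at the transition state. The forecast of 2.25 Å for C2-C5 was 0.26 Å too short.

Then follow the hydrogen. Its departure starts from a C8-H8 distance of 1.11 Å at the reactant end of the path, and the transition state has a C8-H8 distance of 1.47 Å at the transition state. On the receiving side the path ends with a C5-H8 distance of 1.10 Å at the product end of the path, and the transition state carries a C5-H8 distance of 1.34 Å at the transition state. The forecast of 1.38 Å for C5-H8 was 0.04 Å too long, which counts as a hit.

What is actually moving at the top? The path has a single stage, and the transition state has a single imaginary frequency of 1278i cm-1. C5-H8 makes up 52% of the stretching of the three forming and breaking bonds in the imaginary mode, and C8-H8 makes up 48% of the stretching of the three forming and breaking bonds in the imaginary mode. Beside these two, C2-C5 makes up 1% of the stretching of the three forming and breaking bonds in the imaginary mode. Along the path C8-H8 and C5-H8 change together.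

For the electrons you need two further measures. By bond order is meant the Wiberg bond order in the IAO basis, by charge the IAO charge, at B3LYP-D3(BJ)/def2-SVP. Look at the atom that receives H8: C5 has a charge of -0.26 e on C5 at the reactant end of the path and a charge of -0.42 e on C5 at the transition state. The atom that gives H8 up, C8, has a charge of 0.12 e on C8 at the reactant end of the path and a charge of 0.02 e on C8 at the transition state.

How far have the bonds come? The transition state shows C5-H8 with a bond order of 0.54, C2-C5 with a bond order of 0.26 and C8-H8 with a bond order of 0.41. You can also read C2-O9 with a bond order of 1.22. Measured against the ends of the path, C2-C5 has covered 73% of the way to its product bond order, and C5-H8 has covered 57% of the way to its product bond order. C8-H8 and C5-H8 are about equally far along at the transition state. Over the whole set, the three forming and breaking bonds have made 63% of their change in bond order on average at the transition state. Concerning the look of the transition state, the blind forecast that the transition state would be late holds: the transition state is late.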